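`CC[N-:6]/[N+:1](C)=[N:2]/C.FC(F)[C:9]#[CH:8]>>CC[N:6]1[N:1](C)[N:2](C)[C:9](C(F)F)=[CH:8]1`

`CC[N-:6]/[N+:1](C)=[N:2]/C.FC(F)(F)[C:9]#[CH:8]>>CC[N:6]1[N:1](C)[N:2](C)[C:9](C(F)(F)F)=[CH:8]1`

Read from left to right, both reactions drawn here are of one class: each is a 1,3-dipolar cycloaddition of an azimine to an alkyne.

The one change: the group on C9, a difluoromethyl group in the difluoromethyl member and a trifluoromethyl group in the trifluoromethyl member. The rest of the two drawings is the same, so these notes cover both at once. The azimine is an open chain with N6, N1 and N2 in a row. N6 carries an ethyl group and the formal negative charge. N1 carries a methyl group and the formal positive charge. N2 carries a methyl group and is double-bonded to N1. The alkyne is terminal: C8 holds a hydrogen, C9 holds the varied group, and a triple bond joins them. Two bonds form, N2-C9 and N6-C8. No bond is drawn as breaking. N2-N1 drops to a single bond, and C9-C8 drops to a double bond. The varied group sits directly on a reacting atom: C9, the atom that gains the bond to N2. Each product is a neutral five-membered ring. Going round it, the ring atoms are N6, N1, N2, C9 and C8. The ethyl group remains on N6, the methyl groups on N1 and N2, the hydrogen on C8 and the varied group on C9.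

Gaps of 1.0 kcal/mol or less are left uncalled; both members' barriers are counted from the separated molecules; each structure is the one optimised at B3LYP-D3(BJ)/def2-SVP, whatever the level of its energy; all barriers here are electronic energies in the gas phase.

At B3LYP/def2-SVP one finds a barrier of 23.6 kcal/mol for the difluoromethyl member and of 22.2 kcal/mol for the trifluoromethyl member; the trifluoromethyl member's is the lower by 1.4 kcal/mol.

The difluoromethyl member's barrier stands at 15.6 kcal/mol and the trifluoromethyl member's at 14.0 kcal/mol at B3LYP-D3(BJ)/def2-SVP: the trifluoromethyl member has the lower barrier, by 1.6 kcal/mol.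

The difluoromethyl member's barrier moves by -8.0 kcal/mol from B3LYP/def2-SVP to B3LYP-D3(BJ)/def2-SVP, the trifluoromethyl member's by -8.2 kcal/mol; taken as the trifluoromethyl member's barrier less the difluoromethyl member's, the gap is -1.4 kcal/mol at B3LYP/def2-SVP and -1.6 kcal/mol at B3LYP-D3(BJ)/def2-SVP, a move of 0.2 kcal/mol.

Among 354 counted pairs that 297 reactions of the class form, the same change of level moves a barrier by 8.6 kcal/mol in the median and a pair's gap by 0.4 kcal/mol, sizes without sign; eight of ten gaps move by 0.8 kcal/mol or less; taken over the 214 pairs whose gap is called at B3LYP/def2-SVP: the same order at B3LYP-D3(BJ)/def2-SVP in 196, the other order in 2, too close to call in 16; this pair is among those counted.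

Should a further pair of this class come up, the gap at B3LYP-D3(BJ)/def2-SVP is usually found within 0.8 kcal/mol of the gap at B3LYP/def2-SVP; against a gap's 0.4 kcal/mol, a barrier's own median move is 8.6 kcal/mol: twice as much or more; the 0.8 kcal/mol comes from the spread of the gaps' moves and says nothing of the error of either level.

The gap of this pair moves by 0.2 kcal/mol, which lies within the 0.8 kcal/mol that covers eight cases of ten; the pair's order holds: the trifluoromethyl member has the lower barrier at B3LYP/def2-SVP and at B3LYP-D3(BJ)/def2-SVP.

How often such an estimate holds was counted on some computed cases of the class; for further cases it may hold less often.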